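Read the reaction as drawn and note which groups sit at the reacting atoms: `[H]/[N:4]=[C:6](/C)C=C.C[CH2:8][CH3:9]>>C[CH:8]=[CH2:9].C=C[CH:6](C)[NH2:4]`. This step is classed by the bonds that change in it: a carbon-hydrogen bond forms, a hydrogen-nitrogen bond forms, two carbon-hydrogen bonds break, a carbon-carbon single bond becomes a double bond and a carbon-nitrogen double bond becomes a single bond; the other members are steps that start from two molecules, taken from a public data set and computed anew, that share this pattern. Membership goes by the changing bonds and by which of them share an atom, not by what else the molecules bear; the largest member has 9 non-hydrogen atoms. What do you have on the left? One molecule is the imine `[H]/[N:4]=[C:6](/C)C=C`: N4 carries one hydrogen and is double-bonded to C6, and C6 carries a methyl group and a vinyl group. The other is propane, `C[CH2:8][CH3:9]`. Its C8 is the central carbon, holding a methyl group, the hydrogen H8 and one further hydrogen; its C9 is a terminal methyl carbon, and H9 is one of the three hydrogens there. Which atom receives which hydrogen? C6 receives H8 from C8: C8-H8 breaks and H8-C6 forms. N4 receives H9 from C9: C9-H9 breaks and H9-N4 forms. And the two bonds that change their order? C8-C9 rises to a double bond and C6-N4 drops to a single bond. At the saddle point the reacting atoms form a ring of six atoms: H8, C6, N4, H9, C9 and C8. What is new on the right? One product is propene, `[CH2:9]=[CH:8]C`, with its new double bond between C8 and C9. The other is the primary amine `C=C[CH:6](C)[NH2:4]`, in which C6 now bears the former H8 along with its methyl and vinyl groups, and N4 bears two hydrogens, the former H9 among them. The two barriers are taken from the separated molecules; one level serves throughout, B3LYP-D3(BJ)/def2-SVP, for geometries and harmonic frequencies too; free energies are for ideal gases at 1 atm each, 298.15 K; in this class two molecules meet at the saddle point. To reach a free energy of activation the electronic barrier is corrected for zero-point energy, for thermal enthalpy and, through minus the temperature times its change, for entropy. This step's barrier: 43.1 kcal/mol in electronic energy, 52.0 kcal/mol in free energy; the correction is +8.9 kcal/mol. Taken alone the entropy term amounts to +12.4 kcal/mol; joining two freely moving molecules into one unit at the saddle point trades translation and rotation for vibration. Four in five of 43 counted steps of the class show a correction from +7.4 kcal/mol to +9.4 kcal/mol, median +8.6 kcal/mol; this step's correction lies inside that range. With only the electronic barrier of a further step in hand: add 8.6 kcal/mol, keep 1.2 kcal/mol as margin; at least four of five counted steps lay inside. Checked on this step itself: 51.7 kcal/mol from the rule, 52.0 kcal/mol from the calculation, a distance of 0.3 kcal/mol, inside the margin. On the same geometries the more reliable ωB97M-V/def2-TZVP gives this step an electronic barrier of 53.4 kcal/mol.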